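The ring of atoms in which the bonds change has four members at the saddle point of `C=[CH:9][C@@H:5](O)[CH:8]=O>>C=[C:9]=[CH:5]O.O=[CH2:8]`: C5, C8, H9 and C9. What changes in this step is this: a carbon-hydrogen bond forms, a carbon-carbon bond breaks, a carbon-hydrogen bond breaks and a carbon-carbon single bond becomes a double bond; the class of this step holds steps that start from one molecule, taken from two public data sets and computed anew, that share one pattern of such changes with it. For the class it counts which bonds change and which of them share an atom, nothing else in the molecule; no member has more than 10 non-hydrogen atoms. The reactant `C=[CH:9][C@@H:5](O)[CH:8]=O` is an open chain of four carbon atoms. A terminal methylene is double-bonded to C9, which carries H9 as its one hydrogen. C9 is singly bonded to C5, a stereocentre that bears a hydroxyl group and a hydrogen. C5 is singly bonded to C8, the carbon of an aldehyde group, which bears the carbonyl oxygen and a hydrogen of its own. H9 is shared by two of the changes: the C9-H9 bond breaks and the C8-H9 bond forms. The C5-C8 bond breaks as well, and the C5-C9 bond rises to a double bond. Two molecules result. One is formaldehyde, `[CH2:8]=O`, in which C8 now bears two hydrogens, the former H9 among them. The other is `C=[C:9]=[CH:5]O`, in which C9 bears no hydrogen and stands between two double bonds, one of them the new double bond to C5. C5 is no longer a stereocentre. One level throughout, B3LYP-D3(BJ)/def2-SVP, geometries and harmonic frequencies included; 298.15 K, an ideal gas at 1 atm; in this class one molecule passes through the saddle point; each barrier is taken from the minimum at the reactant end of the path. From electronic to Gibbs free energy a barrier adds three changes: zero-point energy, thermal enthalpy, and entropy times minus the temperature. For this step the calculation gives 84.0 kcal/mol in electronic energy and 80.4 kcal/mol in free energy: its correction is -3.6 kcal/mol. 270 steps counted for the class: a median correction of -3.1 kcal/mol, four in five between -6.1 kcal/mol and -2.0 kcal/mol; this step's correction lies inside that range. With 3.1 kcal/mol taken off, the electronic barrier met the barrier in free energy within 3.0 kcal/mol in at least four of five counted steps; the same serves for a further step of the class. Tried on this step: 84.0 kcal/mol with 3.1 kcal/mol taken off comes to 80.9 kcal/mol; the calculation gives 80.4 kcal/mol: 0.5 kcal/mol off, inside the margin.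

How often such an estimate holds was counted on some computed cases of the class; for further cases it may hold less often.

With the geometries unchanged, a better level, ωB97M-V/def2-TZVP, gives this step an electronic barrier of 92.0 kcal/mol.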